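`[CH:3]#[N+:6][NH-:2].COC(=O)c1ccc([C:7]#[C:8]C)cc1`

Five atoms make up the ring in which the bonds change: C3, N6 and N2 in one molecule, C7 and C8 in the other. But which molecules are these, and what is joined to what? A sceptic starts from the drawing, and the drawing is `[CH:3]#[N+:6][NH-:2].COC(=O)c1ccc([C:7]#[C:8]C)cc1>>COC(=O)c1ccc(-[c:7]2[cH:3][n:6][nH:2][c:8]2C)cc1`.

As drawn, from left to right, this step is a 1,3-dipolar cycloaddition of a nitrile imine to an alkyne.

Take the left-hand side atom by atom. In `[CH:3]#[N+:6][NH-:2]` the chain runs from C3 through N6 to N2; C3 carries one hydrogen and a triple bond to N6, N6 carries a formal positive charge, and N2 carries one hydrogen and a formal negative charge. In `COC(=O)c1ccc([C:7]#[C:8]C)cc1` C7 and C8 are the two carbons of the triple bond; C7 is joined to the benzene ring that holds the ester group, C8 to a methyl group. On the right, `COC(=O)c1ccc(-[c:7]2[cH:3][n:6][nH:2][c:8]2C)cc1` has that benzene ring on C7 and the methyl group on C8, and N2 still holds its hydrogen. Two bonds form, C3-C7 and N2-C8. Heights and distances along the way are what the drawing leaves open, and each gets checked in turn.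

First the terms: energies are given in electronic energy at B3LYP-D3(BJ)/def2-SVP in the gas phase and a barrier is counted from the complex of the two partners, unless something else is named. Likewise, the bond orders are of Wiberg's kind, in the IAO basis.

Start with the two pairs of atoms that have to meet. How far apart do C3 and C7 stand near the start of the stretch, and how far apart N2 and C8? 1% into the stretch of the path in which the bonds change, the electronic energy at B3LYP-D3(BJ)/def2-SVP in the gas phase stands at 11.0 kcal/mol above the complex of the two partners; C3-C7 is 2.60 Å long (bond order 0.07), N2-C8 is 2.60 Å long (0.07).

Next, the top of the climb. How high is it? The calculation gives a barrier of 14.3 kcal/mol at B3LYP-D3(BJ)/def2-SVP in the gas phase, in electronic energy, above the complex of the two partners. Beside it stands a barrier of 15.1 kcal/mol at ωB97M-V/def2-TZVP//B3LYP-D3(BJ)/def2-SVP in the gas phase, in electronic energy, above the complex of the two partners.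

A height alone gives no position. Where does the transition state lie? The transition state lies at 22% of the stretch of the path in which the bonds change.

And which distances do C3-C7 and N2-C8 show at that spot? 22% into the stretch of the path in which the bonds change, the electronic energy at B3LYP-D3(BJ)/def2-SVP in the gas phase stands at 14.3 kcal/mol above the complex of the two partners; C3-C7 is 2.32 Å long (bond order 0.22), N2-C8 is 2.39 Å long (0.20).

Does the transition state count as early, going by the bond orders of C3-C7 and N2-C8? At the transition state the two forming bonds stand, on average, at 17% of their change in bond order; under 40% counts as early and over 60% as late, so it is early; the per cent of the stretch measures something else, the place on the way. The path has a single stage.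

Further on, how long are C3-C7 and N2-C8, and what bond orders do they carry? 51% into the stretch of the path in which the bonds change, the electronic energy at B3LYP-D3(BJ)/def2-SVP in the gas phase stands at 2.8 kcal/mol below the complex of the two partners; C3-C7 is 1.92 Å long (bond order 0.68), N2-C8 is 2.09 Å long (0.58).

Note that the point at 51% of that stretch is not the path's end: its energy stands 98.0 kcal/mol above the minimum at the product end of the path. The step as a whole carries a reaction energy of -100.8 kcal/mol at B3LYP-D3(BJ)/def2-SVP in the gas phase, in electronic energy, between the minima at the two ends of the path.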